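`CC(=O)/[CH:9]=[N+:2](/C)[O-:1].CC/[CH:7]=[CH:8]/C=O`

Five reacting atoms make up the ring in which the bonds change: O1, N2 and C9 in one partner, C7 and C8 in the other. The reaction as drawn is `CC(=O)/[CH:9]=[N+:2](/C)[O-:1].CC/[CH:7]=[CH:8]/C=O>>CC[C@@H:7]1[C@@H:9](C(C)=O)[N:2](C)[O:1][C@H:8]1C=O`. The step drawn here, read from left to right, is a 1,3-dipolar cycloaddition of a nitrone to an alkene. In the nitrone, a double bond joins C9 to N2, and a single bond joins N2 to O1. C9 carries an acetyl group and one hydrogen, N2 carries a methyl group and a formal positive charge, and O1 carries a formal negative charge. In the alkene, a double bond joins C7 to C8. C7 carries an ethyl group and C8 a formyl group, and each of the two carries one hydrogen. Two bonds form: C9-C7 joins the carbon end of the nitrone to the ethyl-bearing alkene carbon, and O1-C8 joins the oxygen to the formyl-bearing one. C9-N2 drops to a single bond, and C7-C8 drops to a single bond. The two formal charges are gone in the product, whose five-membered ring runs O1, N2, C9, C7, C8 and keeps the acetyl group on C9, the ethyl group on C7, the formyl group on C8 and the methyl group on N2. The path followed here runs through an exo transition state. Here the level is B3LYP-D3(BJ)/def2-SVP in the gas phase, energies are told in electronic energy and a barrier is measured from the complex of the two partners, save where something else is named. Bond orders are Wiberg bond orders in the IAO basis. Three things remain open: where the transition state lies, how high it stands, and how C9-C7 and O1-C8 divide the change between them.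

Where does the transition state lie? The transition state lies at 48% of the stretch of the path in which the bonds change. The atoms to look at there are C9 and C7, O1 and C8: 48% of the way along the stretch of the path in which the bonds change, the electronic energy at B3LYP-D3(BJ)/def2-SVP in the gas phase lies 15.8 kcal/mol above the complex of the two partners; C9-C7 measures 2.01 Å (bond order 0.49), O1-C8 measures 2.21 Å (0.30). Which of the two new bonds has come further at that point? At the transition state, C9-C7 is further along than O1-C8. Do C9-C7 and O1-C8 change together or one after the other? Along the path O1-C8 lags behind C9-C7. C9-C7 has made half of its change by 47% of the stretch of the path in which the bonds change, and O1-C8 has made half of its change by 65% of that stretch. Along the path the bonds change in one stage. Is the transition state early, central or late? Early or late is judged here by the bond orders: on average the two forming bonds have come 41% of their way at the transition state (early under 40%, late over 60%), which makes it central; the place on the way, in per cent of the stretch, is a second measure. How high is the barrier? The calculation finds a barrier that comes to 15.8 kcal/mol in electronic energy above the complex of the two partners at B3LYP-D3(BJ)/def2-SVP in the gas phase. Beside it stands a barrier that comes to 18.7 kcal/mol in electronic energy above the complex of the two partners at ωB97M-V/def2-TZVP//B3LYP-D3(BJ)/def2-SVP in the gas phase.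

Attention stays on C9-C7 and O1-C8: 76% of the way along the stretch of the path in which the bonds change, the electronic energy at B3LYP-D3(BJ)/def2-SVP in the gas phase lies 7.1 kcal/mol above the complex of the two partners; C9-C7 measures 1.65 Å (bond order 0.85), O1-C8 measures 1.91 Å (0.61). From the point at 76% of that stretch the energy has 20.9 kcal/mol yet to fall to the minimum at the product end of the path. The step has a reaction energy of -13.8 kcal/mol in electronic energy between the minima at the two ends of the path at B3LYP-D3(BJ)/def2-SVP in the gas phase. This step's reaction energy is better taken from ωB97M-V/def2-TZVP, which on the same geometries gives -23.3 kcal/mol.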